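`NC[C:3](C[CH:1]=[O:7])([OH:8])[CH2:4]O`

Student: If I swap the methyl group on C3 for an aminomethyl group, what does that do to the barrier and to the saddle point?

Tutor: Begin with the drawings. The aminomethyl member reads `NC[C:3](C[CH:1]=[O:7])([OH:8])[CH2:4]O>>NC[C:3](C[CH:1]([OH:7])[CH2:4]O)=[O:8]`, and the methyl member reads `C[C:3](C[CH:1]=[O:7])([OH:8])[CH2:4]O>>C[C:3](C[CH:1]([OH:7])[CH2:4]O)=[O:8]`. In both reactants C3 bears the hydroxyl group O8-H8, the hydroxymethyl carbon C4, a methylene group that links it to the aldehyde carbon C1, and the group that varies. The varied group therefore sits directly on a reacting atom. Between reactant and product C1-C4 forms and O7-H8 forms, C3-C4 breaks and O8-H8 breaks. C3-O8 rises to a double bond, and C1-O7 drops to a single bond. The reacting atoms form a ring of six atoms at the transition state.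

From the structures alone, the forecaster reasoned that the amine could hold on to the hydroxyl group in the reactant. It reasoned that at the saddle point O8 would carry negative charge and that the amine would turn one of its own hydrogens toward that oxygen. The forecaster judged that support for a charged oxygen should be worth more than support for a neutral hydroxyl group. It also thought, probably mistakenly, that a slight inductive pull of the aminomethyl group would help the carbonyl growing at C3; such a pull normally destabilises a carbonyl group. The forecaster expected the aminomethyl member to have the lower barrier, by a modest margin.

A word on conventions: what follows is electronic energy at B3LYP-D3/TZVP in the gas phase wherever nothing else is named, with each barrier counted from the reactant as the data set optimised it on its own. The energies are the RGD1 data set's own, at B3LYP-D3/TZVP; the set assigned each saddle point to its reaction with a trained classifier and reports no path followed from any of them at a DFT level; bond orders and charges are ours, at B3LYP-D3(BJ)/def2-SVP on the data set's geometries. As to which member lies below the other, the blind forecast that the aminomethyl member would have the lower barrier does not hold: the barrier in electronic energy at B3LYP-D3/TZVP in the gas phase (above the reactant as the data set optimised it on its own) for the methyl member, 62.2 kcal/mol, is lower than that for the aminomethyl member, 66.0 kcal/mol. The blind forecast of 2.0 kcal/mol for the gap by which the aminomethyl member would lie below the other, both barriers taken in electronic energy at B3LYP-D3/TZVP in the gas phase (above the reactant as the data set optimised it on its own), came out 5.8 kcal/mol too large. Going from one member to the other, the barrier in electronic energy at B3LYP-D3/TZVP in the gas phase (above the reactant as the data set optimised it on its own) of the aminomethyl member lies 3.8 kcal/mol above that of the methyl member.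

Now set the two saddle points side by side. The varied group stands on C3, and the bond to ask about at once is the carbon-carbon bond that breaks there: C3-C4 at the transition state of the methyl member, 2.33 Å, and C4-C3 at the transition state of the aminomethyl member, 2.32 Å, are about the same. For the carbon-carbon bond that forms, C4-C1 at the transition state of the methyl member, 2.13 Å, and C1-C4 at the transition state of the aminomethyl member, 2.12 Å, are about the same. C3 also carries O8, and for its bond to hydrogen O8-H8 at the transition state of the methyl member, 1.05 Å, and that bond at the transition state of the aminomethyl member, 1.06 Å, are about the same. On the receiving oxygen, O7-H8 at the transition state of the methyl member, 1.51 Å, is longer than that bond at the transition state of the aminomethyl member, 1.47 Å.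

For how far the bonds have changed, bond orders are Wiberg bond orders in the IAO basis, at B3LYP-D3(BJ)/def2-SVP on the data set's geometries. In the aminomethyl member, C4-C3 is further along than C1-C4 at the transition state of the aminomethyl member, and at the transition state of the aminomethyl member, C1-C4 is further along than O8-H8. In the methyl member, at the transition state of the methyl member, C4-C1 is less advanced than C3-C4, and at the transition state of the methyl member, O8-H8 is less advanced than C4-C1. For the two bonds to H8, at the transition state of the aminomethyl member, O8-H8 and O7-H8 are about equally far along, and at the transition state of the methyl member, O8-H8 and O7-H8 are about equally far along. Averaged over the four bonds, the mean share of their change in bond order that the four forming and breaking bonds have made at the transition state of the methyl member, 40%, and that at the transition state of the aminomethyl member, 42%, are about the same. On how evenly they change, the synchronicity at the transition state of the methyl member, 0.75, and that at the transition state of the aminomethyl member, 0.77, are about the same. As for position, the transition state is central in both members. What remains is the energy of the step itself: the reaction energy in electronic energy at B3LYP-D3/TZVP in the gas phase (between the molecules of the two sides, each as the data set optimised it on its own) for the methyl member, -7.5 kcal/mol, is lower than that for the aminomethyl member, -5.3 kcal/mol.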